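A: Take the ring in `C[Si](C)(C)O[C:2]1=[CH:4][CH2:6][S:9](=O)(=O)[C@@H:7]1C>>C[Si](C)(C)O/[C:2](=[CH:7]/C)[CH:4]=[CH2:6].O=[S:9]=O`. It has five members: C2, C4, C6, S9 and C7. The trimethylsilyloxy group sits on C2, which is doubly bonded to C4. C6 is a methylene group next to sulfur, and C7 carries the methyl group. S9 carries two oxygens and is bonded to both C6 and C7.

B: What has to change between the two sides?

A: C7-S9 breaks and C6-S9 breaks, and sulfur dioxide leaves. C7-C2 rises to a double bond. C4-C6 rises to a double bond. C2-C4 drops to a single bond.

A: As drawn, from left to right, this step is a cheletropic loss of sulfur dioxide from a 3-sulfolene to a diene.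

B: How high is the barrier, then? Does its number shift with the kind of energy? And from which point is it counted?

A: The level is ωB97M-V/def2-TZVP//B3LYP-D3(BJ)/def2-SVP in the gas phase and the energies are given in electronic energy, unless something else is named; a barrier is counted from the reactant at its lowest located minimum. For the bare electronic energy, the calculation finds a 35.1 kcal/mol barrier in electronic energy above the reactant at its lowest located minimum at ωB97M-V/def2-TZVP//B3LYP-D3(BJ)/def2-SVP in the gas phase.

B: Now add the zero-point energy.

A: That kind of energy brings a 33.5 kcal/mol barrier in electronic energy with zero-point energy above the reactant at its lowest located minimum at ωB97M-V/def2-TZVP//B3LYP-D3(BJ)/def2-SVP in the gas phase.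

B: And enthalpy?

A: Here the climb comes out as a 33.6 kcal/mol barrier in enthalpy above the reactant at its lowest located minimum at ωB97M-V/def2-TZVP//B3LYP-D3(BJ)/def2-SVP in the gas phase.

B: Then free energy.

A: The saddle point stands at a 34.2 kcal/mol barrier in free energy (harmonic, 1 atm) above the reactant at its lowest located minimum at ωB97M-V/def2-TZVP//B3LYP-D3(BJ)/def2-SVP in the gas phase. Seen as a shift, going from electronic energy to free energy (harmonic, 1 atm) at B3LYP-D3(BJ)/def2-SVP in the gas phase moves the barrier, counted from the reactant at its lowest located minimum, by 0.9 kcal/mol, which counts as about the same.

B: What happens when the low modes are treated differently?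

A: That treatment gives a 33.6 kcal/mol barrier in free energy (low modes after Grimme, 1 atm) above the reactant at its lowest located minimum at ωB97M-V/def2-TZVP//B3LYP-D3(BJ)/def2-SVP in the gas phase. As a shift, going from electronic energy to free energy (low modes after Grimme, 1 atm) at B3LYP-D3(BJ)/def2-SVP in the gas phase lowers the barrier, counted from the reactant at its lowest located minimum, by 1.5 kcal/mol.

B: One setting remains. What is a standard state?

A: The standard state is the reference concentration of a dissolved species, to which its free energy is referred. On that footing, the harmonic treatment gives a 34.2 kcal/mol barrier in free energy (harmonic, 1 M) above the reactant at its lowest located minimum at ωB97M-V/def2-TZVP//B3LYP-D3(BJ)/def2-SVP in the gas phase. The low-mode treatment gives a 33.6 kcal/mol barrier in free energy (low modes after Grimme, 1 M) above the reactant at its lowest located minimum at ωB97M-V/def2-TZVP//B3LYP-D3(BJ)/def2-SVP in the gas phase.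

B: Now the starting point. Are there two partners to separate?

A: One molecule goes in, so there is no pair of partners and no complex of two.

B: Is there another place to begin the count?

A: Yes, and the calculation has a 35.0 kcal/mol barrier in electronic energy above the minimum at the reactant end of the path at ωB97M-V/def2-TZVP//B3LYP-D3(BJ)/def2-SVP in the gas phase.

B: Where does the step lead?

A: The step has a reaction energy of 15.8 kcal/mol in electronic energy between the minima at the two ends of the path at ωB97M-V/def2-TZVP//B3LYP-D3(BJ)/def2-SVP in the gas phase. The step also has a reaction energy of 0.5 kcal/mol in electronic energy between the minima at the two ends of the path at B3LYP-D3(BJ)/def2-SVP in the gas phase.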